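What can be said about the height of this barrier before anything is computed for the molecule itself? The drawings come before the numbers. The reactant `C[CH:4]([NH2:8])[CH2:1][O:7]O` carries its amino nitrogen N8 on the carbon C4 and its hydroperoxy oxygen O7 on the neighbouring methylene carbon C1. In the product `C[CH:4]([O:7]O)[CH2:1][NH2:8]` the two groups have changed places. Read off the two structures, C1-N8 forms and C4-O7 forms, while C1-O7 breaks and C4-N8 breaks. The four reacting atoms make a ring of four atoms at the transition state. The carbon skeleton and the oxygen-oxygen bond are drawn alike on both sides.

A case of this kind can be set beside other reactions with the same bond changes.

The members of the class share this much: C1-N8 and C4-O7 form, and C1-O7 and C4-N8 break, from one reactant molecule, in the RGD1 data set, computed anew at B3LYP-D3(BJ)/def2-SVP. Nothing else is shared by rule. The numbers of the class are counted over the 52 reactions of this class from the RGD1 data set that we have computed anew, each with a path of our own that joins its two ends.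

An energy scale has to be fixed at this point: what follows is electronic energy at ωB97M-V/def2-TZVP on geometries from B3LYP-D3(BJ)/def2-SVP in the gas phase wherever nothing else is named, with each barrier counted from the minimum at the reactant end of the path. How close does such a collection come when it is asked about one of its own entries? The test over these reactions yields a mean absolute error of 4.8 kcal/mol for the card's own estimate of the barrier in electronic energy (the median of the other members), each member left out in turn. The anchor itself is a median barrier of the class of 80.5 kcal/mol in electronic energy above the minimum at the reactant end of the path. It is a statistic of the collection and is not this reaction's barrier. Alongside it stands a median reaction energy of the class of 0.1 kcal/mol in electronic energy.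

What does this amount to for the present molecule? Here the class card's estimate of 80.6 kcal/mol for the barrier in electronic energy above the minimum at the reactant end of the path at ωB97M-V/def2-TZVP//B3LYP-D3(BJ)/def2-SVP in the gas phase, made without this reaction, came out 2.2 kcal/mol too high. That figure is a statement about neighbours, whereas the next two come from this molecule's own path. The optimised saddle point lies at a barrier of 78.4 kcal/mol in electronic energy above the minimum at the reactant end of the path at ωB97M-V/def2-TZVP//B3LYP-D3(BJ)/def2-SVP in the gas phase. The two ends of the path are separated by a reaction energy of -0.4 kcal/mol in electronic energy between the minima at the two ends of the path at ωB97M-V/def2-TZVP//B3LYP-D3(BJ)/def2-SVP in the gas phase.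

The same procedure can be applied to the geometry of the four-atom ring. Where do the bonds to nitrogen and to oxygen stand at the saddle points of the collection? The statistics include a median C4-N8 length of 1.68 Å at the transition states of the class and a 10th-percentile C1-N8 length of 1.56 Å. For the forming bond to oxygen they include a median C4-O7 length of 2.27 Å and a 90th-percentile C4-O7 length of 2.43 Å.

Turning to this reaction bond by bond, the nitrogen side comes up for inspection. For the new bond, the class card's estimate of 1.69 Å for C1-N8 at the transition state, made without this reaction, came out 0.08 Å too long, the optimised structure having C1-N8 measuring 1.61 Å at the transition state. For the old one, the class card's estimate of 1.68 Å for C4-N8 at the transition state, made without this reaction, came out 0.03 Å too long, against C4-N8 measuring 1.65 Å at the transition state. On the oxygen side, the class card's estimate of 2.27 Å for C4-O7 at the transition state, made without this reaction, came out 0.05 Å too short, and the class card's estimate of 2.32 Å for C1-O7 at the transition state, made without this reaction, came out exactly right. How do the two distances from O7 stand to one another in the optimised structure? In the calculation, C4-O7 at the transition state, 2.32 Å, and C1-O7, 2.32 Å, are about the same.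

Lengths alone do not tell how far a bond has changed, and for that question by bond order is meant the Wiberg bond order in the IAO basis, at B3LYP-D3(BJ)/def2-SVP. On that scale, at the transition state, C4-O7 is less advanced than C1-N8, and C1-O7 is further along than C4-N8 at the transition state. As to where the saddle point lies along the path, this is a central transition state.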